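What does the barrier of this ring closure come to, and how much does that number depend on the level of theory I pick?

Start with the bonds, and read them off the drawing, `C[N-:6][N+:1]#[C:8]C(F)(F)F.C/[CH:4]=[CH:7]\OC(F)(F)F>>C[N:6]1[N:1]=[C:8](C(F)(F)F)[C@@H:7](OC(F)(F)F)[C@H:4]1C`. C8-C7 forms and N6-C4 forms, and nothing is drawn as breaking. C7-C4 drops to a single bond, and C8-N1 is drawn triple on the left and double on the right. The partners are `C[N-:6][N+:1]#[C:8]C(F)(F)F`, with a trifluoromethyl group on C8 and a methyl group on N6, and `C/[CH:4]=[CH:7]\OC(F)(F)F`, with a trifluoromethoxy group on C7 and a methyl group on C4.

The step drawn here, read from left to right, is a 1,3-dipolar cycloaddition of a nitrile imine to an alkene.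

At the saddle point the reacting atoms C8, N1, N6, C4 and C7 form a ring of five atoms. That saddle point and the minima on both sides were optimised at B3LYP-D3(BJ)/def2-SVP, and every other level here is a single point on those geometries. Three questions are open. How high is the barrier at the level of the geometry? What does each single point give? And how far does each one lie from the level of the geometry?

The setting, unless another is named: electronic energy, B3LYP-D3(BJ)/def2-SVP, the gas phase, with a barrier measured from the separated molecules. For the step itself, the calculation arrives at a barrier that comes to 4.5 kcal/mol in electronic energy above the separated molecules at B3LYP-D3(BJ)/def2-SVP in the gas phase. Now take the single points one after another. The first yields a barrier that comes to 11.6 kcal/mol in electronic energy above the separated molecules at B3LYP/6-31G(d)//B3LYP-D3(BJ)/def2-SVP in the gas phase. The second yields a barrier that comes to 12.3 kcal/mol in electronic energy above the separated molecules at B3LYP/def2-SVP//B3LYP-D3(BJ)/def2-SVP in the gas phase. The third yields a barrier that comes to 8.9 kcal/mol in electronic energy above the separated molecules at B3LYP-D3(BJ)/def2-TZVP//B3LYP-D3(BJ)/def2-SVP in the gas phase. Next comes a barrier that comes to 7.2 kcal/mol in electronic energy above the separated molecules at M06-2X/6-31G(d)//B3LYP-D3(BJ)/def2-SVP in the gas phase. The final single point yields a barrier that comes to 9.7 kcal/mol in electronic energy above the separated molecules at ωB97M-V/def2-TZVP//B3LYP-D3(BJ)/def2-SVP in the gas phase.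

Now look at the two ends of the step, in the same sequence of levels. The geometry's own level has a reaction energy that comes to -69.2 kcal/mol in electronic energy between the separate, relaxed molecules of the two sides at B3LYP-D3(BJ)/def2-SVP in the gas phase. The first single point has a reaction energy that comes to -61.3 kcal/mol in electronic energy between the separate, relaxed molecules of the two sides at B3LYP/6-31G(d)//B3LYP-D3(BJ)/def2-SVP in the gas phase. The second has a reaction energy that comes to -60.8 kcal/mol in electronic energy between the separate, relaxed molecules of the two sides at B3LYP/def2-SVP//B3LYP-D3(BJ)/def2-SVP in the gas phase. The third has a reaction energy that comes to -60.2 kcal/mol in electronic energy between the separate, relaxed molecules of the two sides at B3LYP-D3(BJ)/def2-TZVP//B3LYP-D3(BJ)/def2-SVP in the gas phase. Next comes a reaction energy that comes to -77.0 kcal/mol in electronic energy between the separate, relaxed molecules of the two sides at M06-2X/6-31G(d)//B3LYP-D3(BJ)/def2-SVP in the gas phase. The final one has a reaction energy that comes to -72.8 kcal/mol in electronic energy between the separate, relaxed molecules of the two sides at ωB97M-V/def2-TZVP//B3LYP-D3(BJ)/def2-SVP in the gas phase.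

That leaves your second question, the distance of each barrier from the level of the geometry. Take the levels once again in the same sequence. To begin, going from B3LYP-D3(BJ)/def2-SVP to B3LYP/6-31G(d)//B3LYP-D3(BJ)/def2-SVP, in electronic energy in the gas phase, raises the barrier, counted from the separated molecules, by 7.1 kcal/mol. Next, going from B3LYP-D3(BJ)/def2-SVP to B3LYP/def2-SVP//B3LYP-D3(BJ)/def2-SVP, in electronic energy in the gas phase, raises the barrier, counted from the separated molecules, by 7.8 kcal/mol. Third, going from B3LYP-D3(BJ)/def2-SVP to B3LYP-D3(BJ)/def2-TZVP//B3LYP-D3(BJ)/def2-SVP, in electronic energy in the gas phase, raises the barrier, counted from the separated molecules, by 4.4 kcal/mol. Fourth, going from B3LYP-D3(BJ)/def2-SVP to M06-2X/6-31G(d)//B3LYP-D3(BJ)/def2-SVP, in electronic energy in the gas phase, raises the barrier, counted from the separated molecules, by 2.7 kcal/mol. Finally, going from B3LYP-D3(BJ)/def2-SVP to ωB97M-V/def2-TZVP//B3LYP-D3(BJ)/def2-SVP, in electronic energy in the gas phase, raises the barrier, counted from the separated molecules, by 5.2 kcal/mol.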